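What sits on and next to the reacting atoms can be read from the drawing: `C[c:1]1[cH:8][cH:3]c(=O)o[cH:2]1.C1CC1[C:9]#[CH:7]>>C[C:1]1=[CH:8][C@@H:3]2C(=O)O[C@H:2]1[C:9](C1CC1)=[CH:7]2`.

As drawn, from left to right, this step is a Diels-Alder reaction of a 2-pyrone with an alkyne.

What do the reacting carbons of the pyrone carry? The pyrone `C[c:1]1[cH:8][cH:3]c(=O)o[cH:2]1` reacts at C3 and C2, and each of these two carbons carries one hydrogen. C3 stands next to the carbonyl carbon of the ester group, and C2 stands next to the ring oxygen of that same group. Between them lie C8, with one hydrogen, and C1, with the methyl group. The methyl group therefore sits on the carbon next to C2, and the carbon next to C3 has a hydrogen.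

What does the alkyne bring? The alkyne `C1CC1[C:9]#[CH:7]` reacts at both carbons of its triple bond. C7 is the terminal carbon and carries one hydrogen, and C9 carries the cyclopropyl group.

Which carbon joins which? As drawn, C7 bonds to C3 and C9 bonds to C2. The carbon with the cyclopropyl group thus ends up on the carbon beside the ring oxygen, and the carbon with the hydrogen ends up on the carbon beside the carbonyl carbon. C2 then has C1 and C9 as carbon neighbours, with the methyl group on one and the cyclopropyl group on the other.

Which bonds change? Two bonds form, C3-C7 and C2-C9, and none breaks as drawn. In the pyrone ring, C3-C8 drops to a single bond, C1-C2 drops to a single bond, and C8-C1 rises to a double bond. The triple bond C7-C9 drops to a double bond.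

What stands at the end? The product `C[C:1]1=[CH:8][C@@H:3]2C(=O)O[C@H:2]1[C:9](C1CC1)=[CH:7]2` is a bicycle. Its carbon ring has six members, running through C2, C1, C8, C3, C7 and C9. Three bridges of two atoms each join C3 and C2: C8 with C1, C7 with C9, and the carbonyl carbon with the ring oxygen. C3 and C2 are the bridgeheads, each with its one hydrogen and now with four neighbours. The methyl group stays on C1, and the cyclopropyl group stays on C9 with its three-membered ring intact.

Energies are electronic, at B3LYP-D3(BJ)/def2-SVP in the gas phase, counted from the complex of the two partners; how far a bond has come means the share made of its change in Wiberg bond order between the path's two ends.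

The barrier comes to 26.4 kcal/mol, the reaction energy to -31.3 kcal/mol.

At the saddle point C3-C7 measures 2.21 Å (bond order 0.34) and C2-C9 measures 2.22 Å (bond order 0.33).

There the two forming bonds have come 34% of their way on the mean; in its class, 234 steps computed alike, the median is 33% and eight of ten lie between 31% and 35%: this step lies at the upper edge of that span, within a point of its end.

Cut in two at their median reaction energy, -32.0 kcal/mol, these steps part so: the more downhill half has its saddle points at a median of 32%, the other half at 34%: in this class the bonds have come less far at the saddle points of the more downhill steps; this step is of the less downhill half.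

Taken class by class, 159 classes computed alike: the classes' saddle points lie at a median of 26% in the third with the most downhill median reaction energies (-108.0 kcal/mol to -34.6 kcal/mol), 39% in the middle third, 51% in the third at the uphill end (-9.5 kcal/mol to +38.3 kcal/mol); this step's class, at -32.0 kcal/mol, belongs to the middle third; for related steps textbooks know this direction, the more downhill the earlier the saddle point, as the Hammond postulate.

A next step of this step's class has 2 points to allow for around the class's median: eight of ten or more of its steps keep within that; less far the more downhill that next step is.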